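`C[C:1](C)=[CH:5][CH2:3][O:7][S@@:4](=O)c1ccccc1F`

Bonds to make and break, by label: C1-S4 and C3-O7, in `C[C:1](C)=[CH:5][CH2:3][O:7][S@@:4](=O)c1ccccc1F>>C[C:1](C)([CH:5]=[CH2:3])[S:4](=O)(c1ccccc1F)=[O:7]`.

The step drawn here, read from left to right, is a [2,3] rearrangement of an allyl sulfinate to an allyl sulfone.

Start with the reactant. S4 carries one doubly bonded oxygen, a fluorophenyl ring and O7, and O7 links it to the methylene carbon C3. The fluorine stands on the ring carbon next to the one bonded to S4. S4 is drawn with a defined configuration here. C3 is joined to C5, a carbon with one hydrogen, and C5 is double-bonded to C1, which carries two methyl groups and no hydrogen.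

Now the changes. C1-S4 forms. C3-O7 breaks. C1, C5 and C3 are the allyl unit, and S4 ends up on C1, the allyl carbon at the opposite end from C3, the one that held O7. C5-C3 rises to a double bond, and C1-C5 drops to a single bond. O7-S4 rises to a double bond. C1, C5, C3, O7 and S4 are the reacting atoms, and at the saddle point they form a ring of five atoms.

In the product, S4 is a sulfone sulfur: two doubly bonded oxygens, the fluorophenyl ring and C1. Its two oxygens are drawn alike, and it has no configuration mark. C1 bears the two methyl groups, S4 and C5, and C5 and C3 make up a vinyl group with a terminal methylene at C3.

All barriers rest on electronic energies from B3LYP-D3(BJ)/def2-SVP; as its zero a barrier has the reactant at its lowest located minimum; no structure was relaxed in a solvent model: each such model acts on the gas-phase geometries as they are.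

In a conductor-like polarizable continuum model of acetonitrile this step's barrier is 27.0 kcal/mol; in the SMD (solvation model based on density) continuum model of acetonitrile it is 27.9 kcal/mol; that makes a shift of +0.9 kcal/mol.

Looking at all 98 counted steps of this class, this change of model moves the barrier by +0.5 kcal/mol in the median; +0.3 kcal/mol to +0.9 kcal/mol covers eight of ten steps; this step does not belong to those counted and lies at the upper edge of that span.

With a further step of the class in view, add 0.5 kcal/mol to its barrier in the conductor-like model of acetonitrile to estimate the one in the SMD model of acetonitrile, plus or minus 0.4 kcal/mol, the farthest that the span runs from its median; the margin tells how well the one model's barrier can stand in for the other's, nothing on either model's accuracy; more than half of the median shift is margin here (0.4 kcal/mol of 0.5 kcal/mol): the direction carries to a further step, the size much less so.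

Carried out on this step, the rule gives 27.0 kcal/mol plus 0.5 kcal/mol, that is 27.5 kcal/mol; computed in the SMD model of acetonitrile, the barrier is 27.9 kcal/mol; the gap, 0.4 kcal/mol, lies inside the margin; without the 0.5 kcal/mol of the rule the gap is 0.9 kcal/mol.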